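`COC[CH2:7]/[CH:9]=[CH:2]\[CH:10]=[CH:8]/[CH:5]=[CH2:6]>>COC/[CH:7]=[CH:9]/[CH:2]=[CH:10]\[CH:8]=[CH:5]/[CH3:6]`

`NC(=O)[CH2:7]/[CH:9]=[CH:2]\[CH:10]=[CH:8]/[CH:5]=[CH2:6]>>NC(=O)/[CH:7]=[CH:9]/[CH:2]=[CH:10]\[CH:8]=[CH:5]/[CH3:6]`

Read from left to right, both reactions drawn here are of one class: each is a [1,7]-sigmatropic hydrogen shift.

The single change between the two structures is the group on C7: a methoxymethyl group in the methoxymethyl member, a carbamoyl group in the carbamoyl member. The methoxymethyl group joins C7 through its methylene carbon, the carbamoyl group through its carbonyl carbon. Everything else in the two drawings is the same. Each molecule is an open chain of seven carbons, running C7, C9, C2, C10, C8, C5, C6, and I read it as a triene with one saturated carbon at one end. C7 is that saturated carbon; it carries H7 and the varied group. The three double bonds are C9-C2, C10-C8 and C5-C6, and C6 is the methylene end. In both reactions the H7-C6 bond forms and the H7-C7 bond breaks. C7-C9 rises to a double bond, as do C2-C10 and C8-C5. C9-C2 drops to a single bond, as do C10-C8 and C5-C6. The varied group sits directly on C7, the carbon that gives up H7. Each product is again a triene on a seven-carbon chain, now with a methyl end at C6 and the varied group on the double bond C7-C9.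

Two barriers that lie 1.0 kcal/mol or less apart count as too close to call; all barriers here are electronic energies in the gas phase; each structure is the one optimised at B3LYP-D3(BJ)/def2-SVP, whatever the level of its energy; the zero of both barriers is the reactant at its lowest located minimum. The barriers at B3LYP/def2-SVP are 22.2 kcal/mol for the methoxymethyl member and 20.9 kcal/mol for the carbamoyl member, a gap of 1.3 kcal/mol with the carbamoyl member as the lower. At B3LYP-D3(BJ)/def2-SVP the barrier is 19.9 kcal/mol for the methoxymethyl member and 18.9 kcal/mol for the carbamoyl member; with 1.0 kcal/mol between the two, the barriers are too close to call. From B3LYP/def2-SVP to B3LYP-D3(BJ)/def2-SVP the methoxymethyl member's barrier moves by -2.3 kcal/mol and the carbamoyl member's by -2.0 kcal/mol; taken as the carbamoyl member's barrier less the methoxymethyl member's, the gap is -1.3 kcal/mol at B3LYP/def2-SVP and -1.0 kcal/mol at B3LYP-D3(BJ)/def2-SVP, a move of 0.3 kcal/mol. With 164 pairs of 66 reactions of this class counted, the same change of level moves a barrier by 2.3 kcal/mol in the median and a pair's gap by 0.3 kcal/mol, sizes without sign; eight of ten gaps move by 0.5 kcal/mol or less; the order that is called at B3LYP/def2-SVP, in 94 pairs, stands at B3LYP-D3(BJ)/def2-SVP in 88, is turned round in 1 and is too close to call in 5; this pair is one of those counted. Where a further pair of the class comes in, carry the gap over from B3LYP/def2-SVP to B3LYP-D3(BJ)/def2-SVP unchanged and allow 0.5 kcal/mol, which covers eight cases of ten; a single barrier is another matter: its median move, 2.3 kcal/mol, is at least twice the gap's, 0.3 kcal/mol; the 0.5 kcal/mol comes from the spread of the gaps' moves and holds nothing of the error of either level. This pair's gap moves by 0.3 kcal/mol, within the 0.5 kcal/mol that eight of ten keep; the pair's order, called at B3LYP/def2-SVP, comes too close to call at B3LYP-D3(BJ)/def2-SVP.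

How often such an estimate holds was counted on some computed cases of the class; for further cases it may hold less often.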